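`CC[CH:9]=[N+:2]=[N-:5].C[C:7]#[C:1]c1ncco1`

An ethyl group and one hydrogen sit on the diazo carbon C9 of `CC[CH:9]=[N+:2]=[N-:5]`, and the chain continues through N2, which carries the formal positive charge, to the terminal N5, which carries the formal negative charge. The alkyne `C[C:7]#[C:1]c1ncco1` bears a methyl group on C7 and, on C1, an oxazole ring attached through the ring carbon that stands between its oxygen and its nitrogen. The product is drawn as `CC[C@@H:9]1[N:2]=[N:5][C:7](C)=[C:1]1c1ncco1`. As drawn, from left to right, this step is a 1,3-dipolar cycloaddition of a diazo compound to an alkyne. Two bonds form: C9-C1 joins the diazo carbon to the alkyne carbon that bears the oxazole ring, and N5-C7 joins the terminal nitrogen to the alkyne carbon that bears the methyl group. C9-N2 drops to a single bond, and C1-C7 drops to a double bond. New in the product is a neutral five-membered ring in which C9 is a stereocentre, bearing the ethyl group and one hydrogen, while C1 and C7 keep the oxazole ring and the methyl group on a ring double bond. Barriers from the complex of the two partners, in electronic energy, in the gas phase, on geometries optimised at B3LYP-D3(BJ)/def2-SVP. Between M06-2X/def2-TZVP and ωB97M-V/def2-TZVP this step's barrier moves by -1.1 kcal/mol: from 15.7 kcal/mol to 14.6 kcal/mol. Computed alike, 54 steps of its class show a median move of -1.5 kcal/mol; eight of ten moves range from -2.1 kcal/mol to -1.1 kcal/mol: this step lies at the upper edge of that span. For a next step of this class computed alike, add the class's median to its barrier at M06-2X/def2-TZVP and allow 0.6 kcal/mol either way for the barrier at ωB97M-V/def2-TZVP: in the class itself that held for eight of ten or more of the steps. If nothing is added, this step's barrier at M06-2X/def2-TZVP is 1.1 kcal/mol off the one at ωB97M-V/def2-TZVP; the class's median added gives a sum of 14.2 kcal/mol, 0.4 kcal/mol away: within the allowance. The 54 steps counted include this step.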